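Here is my step, `CC[NH+:1](CC)[BH3-:9].O=[C:6]=[O:8]>>CC[N:1](CC)[BH2:9].O=[CH:6][OH:8]`: how high is its barrier, and what is that number counted from?

Start with the bonds. H1-O8 and H9-C6 form, while H1-N1 and B9-H9 break. N1 carries a positive formal charge, two ethyl groups and H1. B9 carries a negative formal charge and three hydrogens, H9 among them. H1 has to move from N1 to O8, and H9 has to move from B9 to C6. C6-O8 drops to a single bond. As drawn, from left to right, this step is a transfer of two hydrogens from an amine borane to carbon dioxide.

Your question now splits into several. Is the count made from the separated molecules, or from the complex that they form? How much does the number move when the method changes on the same geometries? And how much does it move when a continuum surrounds the molecules? Let us fix a convention and take these in turn.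

Unless something else is named, an energy here is an electronic energy at ωB97M-V/def2-TZVP on geometries from B3LYP-D3(BJ)/def2-SVP in the gas phase, and a barrier is counted from the separated molecules. For the saddle point of this step, the calculation gives a barrier of 23.7 kcal/mol in electronic energy above the separated molecules at ωB97M-V/def2-TZVP//B3LYP-D3(BJ)/def2-SVP in the gas phase.

Now move the zero. The two partners can form a complex, and that minimum is a starting point of its own. From it, the step has a barrier of 29.2 kcal/mol in electronic energy above the complex of the two partners at ωB97M-V/def2-TZVP//B3LYP-D3(BJ)/def2-SVP in the gas phase. How far apart do the two zeros lie with the method that produced the geometries? Counted from the complex of the two partners the barrier in electronic energy at B3LYP-D3(BJ)/def2-SVP in the gas phase is 7.3 kcal/mol higher than counted from the separated molecules. The depth of the complex is no sharp number here: in a double-zeta basis close partners borrow each other's basis functions, and that lowers both the complex and the transition state by a few kcal/mol against the separated molecules.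

Now return to the separated molecules and leave the geometries untouched, changing the method alone. On the geometries optimised at B3LYP-D3(BJ)/def2-SVP, the saddle point's and those of the minima on both sides, the barrier in electronic energy above the separated molecules in the gas phase comes to 16.2 kcal/mol at B3LYP-D3(BJ)/def2-SVP, 22.2 kcal/mol at M06-2X/def2-TZVP, 19.6 kcal/mol at ωB97X-D/def2-SVP, 24.1 kcal/mol at ωB97X-D/def2-TZVP and 23.7 kcal/mol at ωB97M-V/def2-TZVP. Each of these can be set against the method of the geometries themselves. The opening comparison is this: going from B3LYP-D3(BJ)/def2-SVP to M06-2X/def2-TZVP//B3LYP-D3(BJ)/def2-SVP, in electronic energy in the gas phase, raises the barrier, counted from the separated molecules, by 5.9 kcal/mol. The second runs the same way: going from B3LYP-D3(BJ)/def2-SVP to ωB97X-D/def2-SVP//B3LYP-D3(BJ)/def2-SVP, in electronic energy in the gas phase, raises the barrier, counted from the separated molecules, by 3.4 kcal/mol. The third completes the set: going from B3LYP-D3(BJ)/def2-SVP to ωB97X-D/def2-TZVP//B3LYP-D3(BJ)/def2-SVP, in electronic energy in the gas phase, raises the barrier, counted from the separated molecules, by 7.9 kcal/mol.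

One question remains: what does a continuum around the molecules do to the count? For one solvent there are two continuum models: going from the gas phase to a conductor-like polarizable continuum model of acetonitrile at B3LYP-D3(BJ)/def2-SVP, in electronic energy, raises the barrier, counted from the separated molecules, by 3.5 kcal/mol, and going from the gas phase to the SMD (solvation model based on density) continuum model of acetonitrile at B3LYP-D3(BJ)/def2-SVP, in electronic energy, raises the barrier, counted from the separated molecules, by 4.4 kcal/mol. The second solvent has the same pair of models: going from the gas phase to a conductor-like polarizable continuum model of toluene at B3LYP-D3(BJ)/def2-SVP, in electronic energy, raises the barrier, counted from the separated molecules, by 2.0 kcal/mol, and going from the gas phase to the SMD (solvation model based on density) continuum model of toluene at B3LYP-D3(BJ)/def2-SVP, in electronic energy, raises the barrier, counted from the separated molecules, by 1.7 kcal/mol.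

That leaves the place where the step leads. The path ends with a 6.8 kcal/mol reaction energy in electronic energy between the minima at the two ends of the path at ωB97M-V/def2-TZVP//B3LYP-D3(BJ)/def2-SVP in the gas phase. The same path has a 5.4 kcal/mol reaction energy in electronic energy between the minima at the two ends of the path at B3LYP-D3(BJ)/def2-SVP in the gas phase.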